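Exam question: for the step `CC(=O)c1ccc([C:8]2=[C:3](C#N)[C@H:7]3O[C@@H:2]2[CH:6]=[CH:9]3)cc1>>CC(=O)c1ccc([C:8]#[C:3]C#N)cc1.o1[cH:7][cH:9][cH:6][cH:2]1`, how high is the barrier, how long are the two breaking bonds at the transition state, and what does that transition state look like?

The forecaster pictured a bicycle coming apart into two molecules. It expected the bridging oxygen and the four carbons C2, C6, C9 and C7 to end up as a furan, and that C8 and C3 would end up as an alkyne between the acetylphenyl group and the cyano group. The step drawn here, read from left to right, is a retro-Diels-Alder loss of an alkyne from a 7-oxanorbornadiene to a furan. In the drawing the oxygen bridges C2 and C7. C6 and C9 share a double bond, and so do C8 and C3. The acetylphenyl group stands on C8 and the cyano group on C3. C2-C8 and C7-C3 break.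

The forecaster reasoned that the reactant gives up two single bonds but wins a furan ring and a triple bond. It concluded that the step should be mildly uphill or close to balanced in energy. The forecaster argued that conjugation across the aryl ring, the triple bond and the nitrile should stabilise the alkyne product. It judged the barrier to sit well below that of a plain hydrocarbon norbornene.

The forecaster expected the two breaking bonds to stretch unequally. It reasoned from the reverse addition, where a nucleophilic diene end should attach to C8 beta to the nitrile. It concluded that C2-C8 should be the shorter bond and the less broken one. It argued that C7-C3 should be the longer one since C3 could pass developing electron density into the nitrile. Both should stretch well past a normal single bond.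

The forecaster assumed both bonds roughly half broken and the furan ring partway formed. The forecaster concluded that the transition state should stand central between reactant and products since the step should be close to balanced.

Now to the calculation. Barriers are counted from the reactant at its lowest located minimum; unless something else is named they are given in electronic energy, in the gas phase, at ωB97M-V/def2-TZVP//B3LYP-D3(BJ)/def2-SVP. On the medium, going from the gas phase to the SMD (solvation model based on density) continuum model of acetonitrile at B3LYP-D3(BJ)/def2-SVP, in electronic energy, moves the barrier, counted from the reactant at its lowest located minimum, by 0.1 kcal/mol, which counts as about the same, and going from the gas phase to the SMD (solvation model based on density) continuum model of toluene at B3LYP-D3(BJ)/def2-SVP, in electronic energy, moves the barrier, counted from the reactant at its lowest located minimum, by 0.2 kcal/mol, which counts as about the same. On the geometries optimised at B3LYP-D3(BJ)/def2-SVP, the saddle point's and those of the minima on both sides, the barrier in electronic energy above the reactant at its lowest located minimum in the gas phase comes to 32.8 kcal/mol at B3LYP-D3(BJ)/def2-SVP, 33.1 kcal/mol at B3LYP/6-31G(d), 38.4 kcal/mol at PBE0-D3(BJ)/def2-SVP, 37.5 kcal/mol at PBE0-D3(BJ)/def2-TZVP and 39.7 kcal/mol at ωB97M-V/def2-TZVP. The blind forecast of 30.0 kcal/mol for the barrier in electronic energy above the reactant at its lowest located minimum at ωB97M-V/def2-TZVP//B3LYP-D3(BJ)/def2-SVP in the gas phase was 9.7 kcal/mol too low.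

The geometry of the saddle point comes next. The optimised path opens with C7-C3 measuring 1.56 Å at the reactant end of the path and C2-C8 measuring 1.56 Å. The saddle point itself has C7-C3 measuring 2.27 Å at the transition state. The forecast of 2.32 Å for C7-C3 was 0.05 Å too long, which counts as a hit. For the other breaking bond the same structure has C2-C8 measuring 2.06 Å. The forecast of 2.15 Å for C2-C8 was 0.09 Å too long, which counts as a hit.

How far have the bonds come at that point? By bond order is meant the Wiberg bond order in the IAO basis, by charge the IAO charge, at B3LYP-D3(BJ)/def2-SVP. The bond order of C7-C3 at the transition state, 0.31, is smaller than that of C2-C8, 0.44. The carbon frame that becomes the furan runs C7, C9, C6, C2, and its three links are the next thing to read. The saddle point has a bond order of 1.33 for C7-C9 at the transition state, a bond order of 1.55 for C9-C6 and a bond order of 1.27 for C6-C2. C8 and C3 end up joined by a triple bond. Between them the calculation has a bond order of 2.14 for C8-C3. Along the path the bonds change in one stage. C7-C3 has made 67% of its change in bond order at the transition state, and C2-C8 has made 54% of its change in bond order. The pair of breaking bonds shows a synchronicity of 0.89 at the transition state. The two breaking bonds have made 60% of their change in bond order on average at the transition state. The blind forecast that the transition state would be central does not hold: the transition state is late.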